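`CC[N+:8](=[CH2:9])[O-:6].COC(=O)C[C:7]#[CH:1]`

What does replacing the (methoxycarbonyl)methyl group on C7 by a 3-fluorophenyl group do to the barrier and the transition state of this cycloaddition of a nitrone to a terminal alkyne?

As drawn, the (methoxycarbonyl)methyl member is `CC[N+:8](=[CH2:9])[O-:6].COC(=O)C[C:7]#[CH:1]>>CC[N:8]1[CH2:9][CH:1]=[C:7](CC(=O)OC)[O:6]1`. The nitrone is the same in both members. Its oxygen O6 bonds to C7 and its carbon C9 bonds to C1, so C9-C1 and O6-C7 are the two bonds that form. Each product holds a ring of five atoms. The changed group stands directly on C7, an atom that gains a bond, while the neighbouring C1 carries hydrogen. In the (methoxycarbonyl)methyl group a methylene separates the ester from C7. In the other member, with the alkyne `[CH:1]#[C:7]c1cccc(F)c1`, the fluorinated ring is joined directly to C7, and the fluorine stands meta to that link.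

From these structures the forecaster reasoned that the aryl ring would conjugate with the triple bond and would narrow the frontier orbital gap from either side. It reasoned that conjugation would also make bending the triple bond less costly. The forecaster thought the meta fluorine would lower the empty orbital further. The ester behind its methylene was expected to be too remote to help, leaving a stiffer triple bond and a wider gap. The forecaster concluded that the 3-fluorophenyl member would have the lower barrier, and it guessed a size for the gap.

The level is ωB97M-V/def2-TZVP//B3LYP-D3(BJ)/def2-SVP in the gas phase, the energies are given in electronic energy and a barrier is counted from the separated molecules, unless something else is named. The blind forecast that the 3-fluorophenyl member would have the lower barrier does not hold: the barrier in electronic energy above the separated molecules at ωB97M-V/def2-TZVP//B3LYP-D3(BJ)/def2-SVP in the gas phase for the 3-fluorophenyl member, 12.4 kcal/mol, is higher than that for the (methoxycarbonyl)methyl member, 8.6 kcal/mol. Next, the size of the gap. The blind forecast of 2.5 kcal/mol for the gap by which the 3-fluorophenyl member would lie below the other, both barriers taken in electronic energy above the separated molecules at ωB97M-V/def2-TZVP//B3LYP-D3(BJ)/def2-SVP in the gas phase, came out 6.3 kcal/mol too large. In the calculation, the barrier in electronic energy above the separated molecules at ωB97M-V/def2-TZVP//B3LYP-D3(BJ)/def2-SVP in the gas phase of the 3-fluorophenyl member lies 3.8 kcal/mol above that of the (methoxycarbonyl)methyl member.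

That leaves the two transition states. The bonds to ask about are O6-C7, which ends on the carbon bearing the changed group, and then C9-C1 at the terminal carbon. By bond order is meant the Wiberg bond order in the IAO basis, by charge the IAO charge, at B3LYP-D3(BJ)/def2-SVP. For these two forming bonds and the four atoms at their ends, the two members are about the same in the mean share of their change in bond order that the two forming bonds have made, the charge on C9, the charge on O6, the charge on C1 and the charge on C7, all at the transition state. The position along the path comes next: the transition state is early in both members. On how evenly the two bonds change, the synchronicity at the transition state of the 3-fluorophenyl member, 0.76, is smaller than that at the transition state of the (methoxycarbonyl)methyl member, 0.86.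

The two members end in the rings `CCN1CC=C(CC(=O)OC)O1` and `CCN1CC=C(c2cccc(F)c2)O1`. For these end points, the calculation finds that the reaction energy in electronic energy between the separate, relaxed molecules of the two sides at ωB97M-V/def2-TZVP//B3LYP-D3(BJ)/def2-SVP in the gas phase for the 3-fluorophenyl member, -51.0 kcal/mol, is higher than that for the (methoxycarbonyl)methyl member, -54.2 kcal/mol. For the method behind the geometries, the barrier in electronic energy above the separated molecules at B3LYP-D3(BJ)/def2-SVP in the gas phase for the (methoxycarbonyl)methyl member, 3.0 kcal/mol, is lower than that for the 3-fluorophenyl member, 6.7 kcal/mol.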